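`C[N+:9](=[CH2:5])[N-:2]C(=O)C(F)(F)F.CC(=O)N[CH:3]=[CH2:8]>>CC(=O)N[C@@H:3]1[CH2:5][N:9](C)[N:2](C(=O)C(F)(F)F)[CH2:8]1`

`C[N+:9](=[CH2:5])[N-:2]C(=O)C(F)(F)F.COC(=O)[CH:3]=[CH2:8]>>COC(=O)[C@H:3]1[CH2:5][N:9](C)[N:2](C(=O)C(F)(F)F)[CH2:8]1`

The pair shown is made of two reactions of a single class: each time, from left to right as drawn, a 1,3-dipolar cycloaddition of an azomethine imine to an alkene.

The acetamido member and the methoxycarbonyl member both start from the same dipole, an azomethine imine. In it, N9 carries a methyl group and a formal plus charge and is double-bonded to the methylene carbon C5; its neighbour N2 carries a formal minus charge and a trifluoroacetyl group. Beside the dipole on each left-hand side stands an alkene, with a double bond between C3 and the terminal methylene carbon C8. Each right-hand side is a single molecule built on a five-membered ring of three carbons and two neighbouring nitrogens. The ring atoms, in order, are C3, C5, N9, N2 and C8. Two bonds form, the same two in each reaction: C5-C3 and N2-C8 are new. C5-N9 drops to a single bond, C3-C8 drops to a single bond, and the formal charges on N9 and N2 are gone. The one group that is changed sits on C3, an atom whose bonds change, on the left-hand side and on the right-hand side alike. In the acetamido member it is the acetamido group, tied to C3 through its nitrogen. In the methoxycarbonyl member it is the methoxycarbonyl group, tied to C3 through its carbonyl carbon.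

Either member's reaction energy is a difference between the separate, relaxed molecules of the two sides: right-hand side less left-hand side; a difference of 1.0 kcal/mol or less is too close to call; above that, the lower reaction energy is the more negative or less positive one; the same structures, those optimised at B3LYP-D3(BJ)/def2-SVP, are used at both levels; only the level changes; the reaction energies stay electronic and in the gas phase.

Taken at B3LYP-D3(BJ)/def2-SVP, the reaction energy is -40.5 kcal/mol in the acetamido member's case and -45.2 kcal/mol in the methoxycarbonyl member's; the two differ by 4.7 kcal/mol, with the methoxycarbonyl member the lower.

At ωB97M-V/def2-TZVP the reaction energy of the acetamido member is -42.7 kcal/mol and that of the methoxycarbonyl member -45.9 kcal/mol: a difference of 3.2 kcal/mol, and the methoxycarbonyl member lies lower.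

The methoxycarbonyl member's reaction energy less the acetamido member's equals the energy of an exchange on paper, in which the methoxycarbonyl member's reaction runs forwards and the acetamido member's backwards.

From B3LYP-D3(BJ)/def2-SVP to ωB97M-V/def2-TZVP, -2.2 kcal/mol is the shift of the acetamido member's reaction energy and -0.7 kcal/mol that of the methoxycarbonyl member's; the difference between the two changes by 1.5 kcal/mol, from -4.7 kcal/mol to -3.2 kcal/mol.

In this class, where 288 pairs of 303 reactions are counted, the median sizes are 2.0 kcal/mol for the shift of a reaction energy and 0.5 kcal/mol for the change of a difference; in eight pairs out of ten the change stays at 1.0 kcal/mol or less; a lower member can be named at B3LYP-D3(BJ)/def2-SVP in 200 pairs: at ωB97M-V/def2-TZVP the same member is lower in 180, the other in none, and the call is too close in 20; this pair was itself counted for the class.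

On a further pair from this class, take the difference as it stands at B3LYP-D3(BJ)/def2-SVP and use that value at ωB97M-V/def2-TZVP: eight pairs out of ten stay within 1.0 kcal/mol; in 180 of the 200 ranked pairs the lower member stays the same; one reaction energy alone shifts by 2.0 kcal/mol in the median, at least double the 0.5 kcal/mol of a difference; the counts compare one setting with the other and give no verdict on either level.

This pair's own difference changes by 1.5 kcal/mol between the two settings, outside the rule's 1.0 kcal/mol; the ranking is the same both times: the methoxycarbonyl member lies lower at B3LYP-D3(BJ)/def2-SVP and at ωB97M-V/def2-TZVP.

How often such an estimate holds was counted on some computed cases of the class; for further cases it may hold less often.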